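Bonds to make and break in `COC(=O)[CH:9]=[N+:2]=[N-:5].N#CC[N:4]=[CH2:6]>>COC(=O)[C@@H:9]1[N:2]=[N:5][N:4](CC#N)[CH2:6]1`: C9-C6 and N5-N4 form, while C9-N2 and C6-N4 each drop to a single bond. As drawn, from left to right, this step is a 1,3-dipolar cycloaddition of a diazo compound to an imine. The diazo compound is methyl diazoacetate: C9 carries the ester group and one hydrogen and is double-bonded to N2, which has a formal plus charge, and N5, at the end of the chain, has a formal minus charge. In the imine, C6 is a methylene end, double-bonded to N4, and N4 carries the cyanomethyl group. Note the connectivity: C9-C6 links the diazo carbon to the imine carbon, and N5-N4 links the terminal diazo nitrogen to the imine nitrogen. What is new in the product is a five-membered ring, with both formal charges gone. C9 now bears the ester group, its hydrogen, N2 and C6, and is drawn as a stereocentre; C6 is a ring methylene, and N4 bears the cyanomethyl group, C6 and N5. Electronic energies in the gas phase, barriers from the separated molecules; both levels on geometries from B3LYP-D3(BJ)/def2-SVP. The barrier of this step: 21.8 kcal/mol at B3LYP/def2-SVP; 13.8 kcal/mol at B3LYP-D3(BJ)/def2-SVP; the move, -8.0 kcal/mol. Eight of ten of the 67 steps of its class computed alike show a move between -10.2 kcal/mol and -6.8 kcal/mol, with a median of -8.5 kcal/mol: this step lies inside that span. For a next step computed alike expect the barrier at B3LYP-D3(BJ)/def2-SVP within 1.7 kcal/mol of its barrier at B3LYP/def2-SVP plus the class's median: of the steps counted, eight of ten or more bear that out. With nothing added this step's barrier at B3LYP/def2-SVP lies 8.0 kcal/mol from the one at B3LYP-D3(BJ)/def2-SVP; the class's median brings it to 13.3 kcal/mol, which is 0.5 kcal/mol off: within the allowance. This step is itself among the 67 steps counted.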